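`C[C:2]1=[C:7](c2ncco2)[CH2:9][C:4](=[O:8])[CH2:5]1>>C[C:2]([C:7](c1ncco1)=[CH2:9])=[CH2:5].[C-:4]#[O+:8]`

`C[C:2]1=[C:7](C)[CH2:9][C:4](=[O:8])[CH2:5]1>>C[C:2]([C:7](C)=[CH2:9])=[CH2:5].[C-:4]#[O+:8]`

Taken from left to right as drawn, each of the two reactions is a cheletropic loss of carbon monoxide from a cyclic ketone to a diene.

In both reactions the left-hand side is one molecule: a ring of five carbon atoms in the order C2, C7, C9, C4, C5, with a double bond C7-C2, a carbonyl group C4-O8 and a methyl group on C2. The right-hand side of both is two molecules: an open-chain diene and carbon monoxide, which holds C4 and O8. C9-C4 and C5-C4 are gone, and the ring with them. C9 and C5 are methylene ends on the right-hand side, where C9-C7 and C2-C5 are double bonds that the left-hand side lacks. C7-C2 is a single bond there, and C4-O8 is drawn as a triple bond. The one group that is changed stands on C7: an oxazol-2-yl ring in the oxazol-2-yl member, a methyl group in the methyl member. On the left-hand side C7 is a ring carbon of the double bond, with C9 between it and C4. On the right-hand side C7 is an inner carbon of the diene. On both sides the group is attached to an atom whose bonds change, and its own atoms lie outside those bonds.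

The four reaction energies are electronic energies, computed for the gas phase; both reaction energies are defined alike: the difference between the separate, relaxed molecules of the two sides, with the left-hand side subtracted; lower means more negative or less positive, and a lower member is named only where the two differ by more than 1.0 kcal/mol; reactants and products keep the structures optimised at B3LYP-D3(BJ)/def2-SVP, at whichever level their energy is computed.

At M06-2X/def2-TZVP the reaction energy of the oxazol-2-yl member is 28.1 kcal/mol and that of the methyl member 24.4 kcal/mol: a difference of 3.7 kcal/mol, and the methyl member lies lower.

The reaction energies at ωB97M-V/def2-TZVP are 29.1 kcal/mol (the oxazol-2-yl member) and 26.0 kcal/mol (the methyl member): the methyl member is lower in reaction energy by 3.1 kcal/mol.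

Run the methyl member's reaction forwards and the oxazol-2-yl member's backwards, on paper: the energy of that exchange is the methyl member's reaction energy less the oxazol-2-yl member's.

As the level changes, the oxazol-2-yl member's reaction energy shifts by +1.0 kcal/mol, the methyl member's by +1.6 kcal/mol; the difference between the two changes by 0.6 kcal/mol, from -3.7 kcal/mol to -3.1 kcal/mol.

For 320 counted pairs from 264 reactions of the class, a pair's difference changes by a median of 0.3 kcal/mol, against 1.8 kcal/mol for a reaction energy alone, both as sizes; in eight pairs out of ten the change is 0.5 kcal/mol or less; ranking is possible at M06-2X/def2-TZVP for 173 pairs: at ωB97M-V/def2-TZVP the ranking comes out the same in 154, opposite in none, too close to call in 19; the pairs counted for the class include this pair.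

In the case of one more pair from this class, carry the difference at M06-2X/def2-TZVP over unchanged; eight times out of ten the difference at ωB97M-V/def2-TZVP lies within 0.5 kcal/mol of that; the lower member stays the lower in 154 of 173 pairs that can be ranked; single reaction energies are shifted at least twice as much, 1.8 kcal/mol against 0.3 kcal/mol in the median; the 0.5 kcal/mol reflects how the differences scatter, not how accurate either level is.

Carried over unchanged, this pair's difference would be off by 0.6 kcal/mol, outside the 0.5 kcal/mol allowed; the methyl member stays the lower member, at M06-2X/def2-TZVP and at ωB97M-V/def2-TZVP.

How often such an estimate holds was counted on some computed cases of the class; for further cases it may hold less often.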